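The question asks what the barrier of the step below comes to, given that one saddle point can be quoted as several correct numbers.

The left side holds two molecules. In `[CH3:4][OH:3]`, O3 carries H3, and C4 carries H4 and two other hydrogens. In `C/[N:2]=[CH:5]/c1ccccc1Cl`, N2 bears a methyl group and is doubly bonded to C5, and C5 bears one hydrogen and a benzene ring with a chlorine on the ring carbon next to the point of attachment.

The step as drawn is `[CH3:4][OH:3].C/[N:2]=[CH:5]/c1ccccc1Cl>>[CH2:4]=[O:3].C[NH:2][CH2:5]c1ccccc1Cl`. As drawn, from left to right, this step is an uncatalysed transfer of two hydrogens from an alcohol to an imine.

The drawing fixes the changes in the bonds. O3-H3 breaks and H4-C4 breaks, while H3-N2 forms and H4-C5 forms. C4-O3 rises to a double bond, and C5-N2 drops to a single bond. The right side holds `[CH2:4]=[O:3]`, which keeps C4 and O3, and `C[NH:2][CH2:5]c1ccccc1Cl`, in which N2 carries the former H3 and the methyl group, and C5 carries the former H4, its original hydrogen and the ring.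

Three things remain open. How high does the saddle point stand above the two separated molecules? How does that number move when the same geometries are taken to other levels? Where does the path end in energy?

A barrier needs its terms named. Here, unless something else is named, an energy here is an electronic energy at ωB97M-V/def2-TZVP on geometries from B3LYP-D3(BJ)/def2-SVP in the gas phase, and a barrier is counted from the separated molecules. For this step the calculation finds a barrier of 29.9 kcal/mol in electronic energy above the separated molecules at ωB97M-V/def2-TZVP//B3LYP-D3(BJ)/def2-SVP in the gas phase.

The geometries now stay as they are, and only the energy evaluated on them changes. On the geometries optimised at B3LYP-D3(BJ)/def2-SVP, the saddle point's and those of the minima on both sides, the barrier in electronic energy above the separated molecules in the gas phase comes to 19.7 kcal/mol at B3LYP-D3(BJ)/def2-SVP, 30.0 kcal/mol at M06-2X/6-311+G(d,p), 28.3 kcal/mol at M06-2X/6-31G(d), 22.8 kcal/mol at PBE0-D3(BJ)/def2-TZVP and 29.9 kcal/mol at ωB97M-V/def2-TZVP.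

How far does each of these numbers move when the level of the geometries serves as the reference? Set against B3LYP-D3(BJ)/def2-SVP, M06-2X/6-311+G(d,p)//B3LYP-D3(BJ)/def2-SVP raises the barrier, counted from the separated molecules, by 10.3 kcal/mol, both in electronic energy in the gas phase. In the same comparison, set against B3LYP-D3(BJ)/def2-SVP, M06-2X/6-31G(d)//B3LYP-D3(BJ)/def2-SVP raises the barrier, counted from the separated molecules, by 8.6 kcal/mol, both in electronic energy in the gas phase. And for the third of these levels, set against B3LYP-D3(BJ)/def2-SVP, PBE0-D3(BJ)/def2-TZVP//B3LYP-D3(BJ)/def2-SVP raises the barrier, counted from the separated molecules, by 3.1 kcal/mol, both in electronic energy in the gas phase.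

That leaves the end of the path, where the two products of the drawing stand.

The step shows a reaction energy in electronic energy between the minima at the two ends of the path at B3LYP-D3(BJ)/def2-SVP in the gas phase that comes to 7.5 kcal/mol.

The path has a reaction energy in electronic energy between the minima at the two ends of the path at ωB97M-V/def2-TZVP//B3LYP-D3(BJ)/def2-SVP in the gas phase that comes to 4.3 kcal/mol.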